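`c1cncc([C:4]([CH2:9][O:3][CH:7]=[CH2:5])=[CH2:1])c1`

On the reacting atoms as drawn: C4 carries the one substituent of the chain, a pyridine ring, bonded through a ring carbon that has one further ring carbon between it and the ring nitrogen. Two methylene carbons sit on C4. C1 is a terminal methylene, double-bonded to C4, and C9 links C4 to the ether oxygen O3. On the other side of O3 stands a vinyl group: C7 carries one hydrogen and is double-bonded to C5, a second terminal methylene. Every atom of the chain apart from C4 bears only hydrogens, and the pyridine ring contributes no reacting atom.

The whole reactant is `C=COCC(=C)c1cccnc1`, with labels `c1cncc([C:4]([CH2:9][O:3][CH:7]=[CH2:5])=[CH2:1])c1`. Read along the chain, the reacting atoms run C1, C4, C9, O3, C7, C5, and the two ends of that sequence are the two terminal methylenes.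

The reaction as drawn is `c1cncc([C:4]([CH2:9][O:3][CH:7]=[CH2:5])=[CH2:1])c1>>c1cncc([C:4](=[CH2:9])[CH2:1][CH2:5][CH:7]=[O:3])c1`. The new bond C5-C1 forms between those two ends, and O3-C9 breaks in the same step. The other four bonds of the chain change order: C7-O3 rises to a double bond, C9-C4 rises to a double bond, C5-C7 drops to a single bond, and C4-C1 drops to a single bond. At the transition state the reacting atoms form a ring of six atoms, a chair.

The product is `C=C(CCC=O)c1cccnc1`, with labels `c1cncc([C:4](=[CH2:9])[CH2:1][CH2:5][CH:7]=[O:3])c1`. It is an open-chain aldehyde: O3 is now the carbonyl oxygen on C7, and C7 keeps its hydrogen. C5 and C1 are two neighbouring methylenes in the chain that runs from C7 to C4. The pyridine ring stays on C4, and the terminal methylene on C4 is now C9, where the reactant has C1.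

A card of this reaction's class is counted over 55 reactions that we have computed ourselves, each with a path that joins its two ends; each is, as drawn, a Claisen-type [3,3]-sigmatropic rearrangement of an allyl vinyl or allyl aryl ether, sulfide or amine; all of them are computed here along the path that passes through a chair-shaped saddle point, and start from a 5-substituted allyl vinyl ether. At ωB97M-V/def2-TZVP//B3LYP-D3(BJ)/def2-SVP in the gas phase, all energies are electronic; a barrier counts from the minimum at the reactant end of the path. From 26.8 kcal/mol to 32.8 kcal/mol run the middle eight tenths of the card's barriers; the median of all is 30.3 kcal/mol. How far such an estimate carries, the members show: left out in turn and given the median of the others, they are missed by 1.9 kcal/mol on the mean; for 62% of them the estimate lies within two kcal/mol. This reaction's own estimate, made without it, is 30.4 kcal/mol. The calculation gives a barrier of 29.4 kcal/mol. That lies inside the span of the card's middle eight tenths. At 1.0 kcal/mol too high, the estimate's miss is smaller than the card's mean error of 1.9 kcal/mol. At the saddle point, C5-C1: between 2.24 Å and 2.38 Å in eight of ten of the card's reactions, 2.33 Å by the card's estimate, 2.32 Å in the calculation; O3-C9: between 1.82 Å and 1.93 Å in eight of ten of the card's reactions, 1.90 Å by the card's estimate, 1.90 Å in the calculation. The saddle point is central, judged by how far the bond changes have come.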